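The forecaster had the drawn reaction in hand: the structures, the bonds that change and the setting of the calculation. It had no number from that calculation. The reaction as drawn is `c1ccc([N+:6](=[CH2:4])[O-:9])cc1.O=[N+]([O-])[CH:1]=[CH2:8]>>O=[N+]([O-])[C@@H:1]1[O:9][N:6](c2ccccc2)[CH2:4][CH2:8]1`. The step drawn here, read from left to right, is a 1,3-dipolar cycloaddition of a nitrone to an alkene. Partner A is `[CH2:4]=[N+:6]([O-:9])c1ccccc1`, which bears C4, N6 and O9, and partner B is `[CH2:8]=[CH:1][N+](=O)[O-]`, which bears C1 and C8.

Partner A carries a phenyl ring on N6, a double bond from N6 to C4, a formal positive charge on N6 and a formal negative charge on O9. Partner B carries a nitro group on C1, and C1 is joined to C8 by a double bond. Two bonds form, C4-C8 and O9-C1. In the same step C4-N6 drops to a single bond, and C8-C1 drops to a single bond. The product is a ring of five atoms, running from O9 through N6, C4, C8 and C1 back to O9, with the phenyl ring on N6 and the nitro group on C1. The drawing thus joins C4 to the unsubstituted carbon C8, and it joins O9 to C1, the carbon that bears the nitro group.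

From these structures the forecaster reasoned that the nitro group on C1 would make the alkene electron-poor. It reasoned that the main interaction would then run from the occupied orbital of partner A to the empty orbital of partner B. The forecaster assumed that the largest coefficient of that empty orbital would sit on C8. The forecaster mistook C4 for the nucleophilic end of the dipole, which in a nitrone is the oxygen. On that mistaken premise, the bond between C4 and C8 should be the more developed one at the transition state. The bond between O9 and C1 should lag behind, with a distance noticeably longer than that of the carbon-carbon bond. The forecaster expected both forming bonds to be long at the transition state. A transition state with such long bonds should sit early on the path. An activated alkene was thought by the forecaster to need no great climb from the complex of the two partners. The strong polarisation should lower that barrier further.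

Energies come first. Energies are given in electronic energy with zero-point energy at ωB97M-V/def2-TZVP//B3LYP-D3(BJ)/def2-SVP in the gas phase and a barrier is counted from the complex of the two partners, unless something else is named. For the step as a whole the calculation gives a 10.3 kcal/mol barrier in electronic energy with zero-point energy above the complex of the two partners at ωB97M-V/def2-TZVP//B3LYP-D3(BJ)/def2-SVP in the gas phase. The blind forecast of 13.5 kcal/mol for the barrier in electronic energy with zero-point energy above the complex of the two partners at ωB97M-V/def2-TZVP//B3LYP-D3(BJ)/def2-SVP in the gas phase was 3.2 kcal/mol too high. On the cost of reaching the geometry of the saddle point, the electronic distortion energy of partner B at B3LYP-D3(BJ)/def2-SVP in the gas phase, 7.1 kcal/mol, is smaller than that of partner A, 8.9 kcal/mol. Against this cost stands an electronic interaction energy of -19.4 kcal/mol between the two distorted partners at the transition state at B3LYP-D3(BJ)/def2-SVP in the gas phase. Beyond the saddle point the path runs on to the ring, with a reaction energy of -31.9 kcal/mol in electronic energy with zero-point energy between the minima at the two ends of the path at ωB97M-V/def2-TZVP//B3LYP-D3(BJ)/def2-SVP in the gas phase.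

Next comes the geometry of the saddle point. It carries a single imaginary frequency of 329i cm-1. Of the stretching of the two forming bonds in the imaginary mode, C4-C8 makes up 81%, and of the stretching of the two forming bonds in the imaginary mode, O9-C1 makes up 19%. For the carbon-carbon bond the optimised structure has C4-C8 measuring 2.10 Å at the transition state. The forecast of 2.18 Å for C4-C8 was 0.08 Å too long, which counts as a hit. The ring then has C4-C8 measuring 1.53 Å at the product end of the path. The carbon-oxygen bond comes with O9-C1 measuring 2.28 Å at the transition state. The forecast of 2.50 Å for O9-C1 was 0.22 Å too long. The ring then has O9-C1 measuring 1.39 Å at the product end of the path.

How far the bonds have come is a matter of bond orders, and the charges are IAO charges and the bond orders are of Wiberg's kind, in the IAO basis, at B3LYP-D3(BJ)/def2-SVP. The two forming bonds stand at C4-C8 with a bond order of 0.42 at the transition state and O9-C1 with a bond order of 0.24. The bonds inside the partners show C4-N6 with a bond order of 1.33, C8-C1 with a bond order of 1.51 and N6-O9 with a bond order of 1.27. C4-C8 stands at 41% of its change in bond order, and O9-C1 stands at 21% of its change in bond order. On the sequence along the path, along the path C4-C8 changes before O9-C1. As for the course of the whole step, along the path the bonds change in one stage. The saddle point has a synchronicity of 0.69 at the transition state. The two forming bonds have made 31% of their change in bond order on average at the transition state. The blind forecast that the transition state would be early holds: the saddle point is early.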